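In the reaction `CCC[N+:2]([BH-:5](C)C)=[CH2:8]>>CCC[N:2]([B:5](C)C)[CH3:8]`, the reactant carries two methyl groups and the hydrogen H5 on B5, and a propyl group on N2, whose double bond runs to the methylene carbon C8. As drawn, from left to right, this step is a hydride shift from boron to carbon in the Lewis adduct of a borane and an imine. The step starts from the Lewis adduct of the borane and the imine, and the B-N bond stays; the saddle point and the path are computed here for that adduct alone, in the gas phase. The reactant is one molecule with two formal charges: positive on N2, negative on B5. The atoms B5 and C8 are both bonded to N2, and N2 is the one atom between them. In the step, B5-H5 breaks and H5-C8 forms, while C8-N2 drops to a single bond. In the product, C8 is a methyl group on N2, with H5 as one of its three hydrogens. B5 has three bonds and carries no hydrogen, N2 has three single bonds, and neither atom bears a formal charge. B3LYP-D3(BJ)/def2-SVP, gas phase, for energies, geometries and harmonic frequencies alike; in this class one molecule passes through the saddle point, and both barriers count from the reactant at its lowest located minimum. Vibrations keep half a quantum each even at absolute zero: the zero-point energy; its change on the way to the saddle point goes into the barrier. This step's correction, -1.5 kcal/mol, is the barrier with zero-point energy, 26.6 kcal/mol, less the electronic barrier, 28.1 kcal/mol. With 108 of the class's steps counted the median correction is -1.4 kcal/mol; four in five range from -1.7 kcal/mol to -0.9 kcal/mol; the step told here lies inside that range. Take 1.4 kcal/mol off a further step's electronic barrier to estimate its barrier with zero-point energy; of the class's counted steps at least four in five lay within the margin, 0.5 kcal/mol. Checked on this step itself: 26.7 kcal/mol from the rule, 26.6 kcal/mol from the calculation, a distance of 0.1 kcal/mol, inside the margin.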